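`C[CH:2]=[C:6]=O.C1CO[CH:8]=[CH:5]C1>>C[C@@H:2]1[C:6](=O)[C@H:5]2CCCO[C@@H:8]12`

`O=[C:6]=[CH:2]Cl.C1CO[CH:8]=[CH:5]C1>>O=[C:6]1[C@@H:2](Cl)[C@@H:8]2OCCC[C@H:5]12`

Taken from left to right as drawn, the one reaction is a [2+2] cycloaddition of a ketene with an alkene to a cyclobutanone and so is the other.

The single change between the two structures is the group on C2: the methyl member carries a methyl group there, the chloro member a chlorine atom. The left-hand side of each reaction holds two separate molecules. One is the ketene, in which C2 is doubly bonded to C6 and C6 is doubly bonded to an oxygen atom, with one hydrogen on C2 beside the varied group. The other is a six-membered ring containing one oxygen atom, with a double bond between C5 and C8 and with C8 bonded to the ring oxygen. The right-hand side holds one molecule: a four-membered ring of C2, C6, C5 and C8, with the carbonyl group at C6, fused along C5-C8 to the six-membered ring. In both reactions, two new bonds form, C2-C8 and C6-C5, while C2-C6 drops to a single bond and C5-C8 drops to a single bond. On each side the varied group is bonded directly to C2, so it sits on an atom whose bonds change.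

Both reaction energies are defined alike: the difference between the separate, relaxed molecules of the two sides, with the left-hand side subtracted; reactants and products keep the structures optimised at B3LYP-D3(BJ)/def2-SVP, at whichever level their energy is computed; the reaction energies compared are electronic ones, for the gas phase; which member has the lower, that is the more negative, reaction energy is said only for differences above 1.0 kcal/mol.

For the reaction energy at B3LYP-D3(BJ)/def2-SVP the calculation returns -24.6 kcal/mol for the methyl member and -30.6 kcal/mol for the chloro member; the two differ by 6.0 kcal/mol, with the chloro member the lower.

The methyl member has a reaction energy of -25.5 kcal/mol at ωB97M-V/def2-TZVP, the chloro member one of -31.3 kcal/mol; the chloro member's reaction energy is the lower of the two, by 5.8 kcal/mol.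

The chloro member's reaction energy less the methyl member's equals the energy of an exchange on paper, in which the chloro member's reaction runs forwards and the methyl member's backwards.

From B3LYP-D3(BJ)/def2-SVP to ωB97M-V/def2-TZVP, -0.9 kcal/mol is the shift of the methyl member's reaction energy and -0.7 kcal/mol that of the chloro member's: the difference goes from -6.0 kcal/mol to -5.8 kcal/mol, a change of 0.2 kcal/mol.

The count for this class covers 45 pairs built from 58 reactions: by size, reaction energies shift by 0.8 kcal/mol in the median and differences change by 0.4 kcal/mol; eight in ten differences change by no more than 0.7 kcal/mol; a lower member is named at B3LYP-D3(BJ)/def2-SVP in 39 pairs; at ωB97M-V/def2-TZVP that member stays lower in 39, gives way in none, and the call is too close in none; this pair is part of that count.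

On a further pair from this class, estimate the difference at ωB97M-V/def2-TZVP by the one at B3LYP-D3(BJ)/def2-SVP; eight times out of ten the two lie within 0.7 kcal/mol; the lower member stays the lower in 39 of 39 pairs that can be ranked; single reaction energies are shifted at least twice as much, 0.8 kcal/mol against 0.4 kcal/mol in the median; whether either level is right in itself, these counts do not say.

The rule, applied to this pair, misses by 0.2 kcal/mol, within the 0.7 kcal/mol allowed; the ranking is the same both times: the chloro member lies lower at B3LYP-D3(BJ)/def2-SVP and at ωB97M-V/def2-TZVP.

How often such an estimate holds was counted on some computed cases of the class; for further cases it may hold less often.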